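Let us look at the groups in `O=C[C:8](C=O)=[S+:6][O-:2].CS[CH:4]=[CH2:5]>>CS[C@@H:4]1[O:2][S:6][C:8](C=O)(C=O)[CH2:5]1`. C8 carries two formyl groups and is drawn double-bonded to S6; S6 bears the formal positive charge and is joined to O2, which bears the formal negative one. On the other molecule a methylthio group sits on C4, while C5 is a plain methylene end.

The step drawn here, read from left to right, is a 1,3-dipolar cycloaddition of a sulfine (a thiocarbonyl oxide) to an alkene.

Partner A is `O=C[C:8](C=O)=[S+:6][O-:2]`, which bears O2, S6 and C8, and partner B is `[CH2:5]=[CH:4]SC`, which bears C4 and C5.

Two bonds form, C8-C5 and O2-C4, and these close a five-membered ring of C4, O2, S6, C8 and C5. C8-S6 drops to a single bond, and C5-C4 drops to a single bond. Two groups on C8 and one on C4 now stand at the ends of the new bonds. What does the saddle point look like, and do the two new bonds grow evenly?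

The reacting atoms form a ring of five atoms there, and the transition state is endo. The optimised structure has 2.00 Å for C8-C5 and 2.36 Å for O2-C4 at the transition state. Beside these we write C8-C5 measuring 1.55 Å at the product end of the path and O2-C4 measuring 1.40 Å.

To follow the bonds, we note that the bond orders are of Wiberg's kind, in the IAO basis and the charges are IAO charges, at B3LYP-D3(BJ)/def2-SVP. Which of the two new bonds has come further? The bond order of C8-C5 at the transition state, 0.52, is larger than that of O2-C4, 0.25. In terms of progress, C8-C5 has covered 53% of the way to its product bond order at the transition state, and O2-C4 has covered 25% of the way to its product bond order. Along the path O2-C4 lags behind C8-C5. For the other bonds of the ring, the saddle point has C8-S6 with a bond order of 1.11 at the transition state, C5-C4 with a bond order of 1.37 and S6-O2 with a bond order of 1.17.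

Where on the way from reactants to product are we? On average the two forming bonds stand at 39% of their change in bond order, and the transition state is early. Along the path the bonds change in one stage.

Which partner's filled orbital meets the other's empty one across the narrower gap? The gap from the HOMO of partner B to the LUMO of partner A at B3LYP-D3(BJ)/def2-SVP, 1.6 eV, is smaller than the gap from the HOMO of partner A to the LUMO of partner B at B3LYP-D3(BJ)/def2-SVP, 7.5 eV.

Now we turn to energies, and unless the sentence names something else, read every energy as electronic energy at ωB97M-V/def2-TZVP on geometries from B3LYP-D3(BJ)/def2-SVP in the gas phase and every barrier as measured from the separated molecules. What does it cost to bend each partner into shape? The electronic distortion energy of partner B at B3LYP-D3(BJ)/def2-SVP in the gas phase, 12.1 kcal/mol, is smaller than that of partner A, 24.8 kcal/mol. Beside these costs stands an electronic interaction energy of -32.2 kcal/mol between the two distorted partners at the transition state at B3LYP-D3(BJ)/def2-SVP in the gas phase.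

How high is the climb? The calculation gives a 13.8 kcal/mol barrier in electronic energy above the separated molecules at ωB97M-V/def2-TZVP//B3LYP-D3(BJ)/def2-SVP in the gas phase.

And where does the step end? On the far side of the saddle point we come to a -38.4 kcal/mol reaction energy in electronic energy between the separate, relaxed molecules of the two sides at ωB97M-V/def2-TZVP//B3LYP-D3(BJ)/def2-SVP in the gas phase.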